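A: In `C[C@@H:1]1[CH:3]=[C:5](c2cccc([N+](=O)[O-])c2)[CH2:6][S:9]1(=O)=O>>C/[CH:1]=[CH:3]\[C:5](c1cccc([N+](=O)[O-])c1)=[CH2:6].O=[S:9]=O` two bonds have to break, C1-S9 and C6-S9, and none has to be made between atoms that were apart.

B: So the sulfur leaves the ring with its oxygens?

A: Yes. S9 is drawn with single bonds to two ring carbons and double bonds to two oxygens. The oxygens stay on it, and it departs as sulfur dioxide, `O=S=O`.

B: What remains of the ring once S9 has gone?

A: An open chain of four carbons, C1, C3, C5 and C6, drawn as `[CH2:6]=[C:5](/[CH:3]=[CH:1]\C)c1cccc([N+](=O)[O-])c1`. The ring as drawn has one carbon-carbon double bond, at C3-C5. In the open chain C1-C3 rises to a double bond and C5-C6 rises to a double bond, while C3-C5 drops to a single bond.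

B: Which groups travel with the chain?

A: C1 keeps its methyl group and its hydrogen, C3 its hydrogen, and C5 the phenyl ring with the nitro group at the meta position. C6 starts as the methylene in the ring and ends as the methylene end of the chain.

B: And the stereocentre at C1?

A: It is drawn with a defined configuration in the reactant and is gone in the product, where C1 is a doubly bonded carbon. The product is drawn with the methyl group and C5 on the same side of C1-C3.

B: How high is the pass on the way to the open chain and sulfur dioxide?

A: No structure was relaxed in a solvent: each number there rests on single points at the gas-phase geometries and is set against the gas phase; energies are electronic, at B3LYP-D3(BJ)/def2-SVP, the barrier counted from the minimum at the reactant end of the path; 0.5 kcal/mol or less counts as about the same. The calculation gives the ring-opening step a barrier of 23.1 kcal/mol in the gas phase.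

B: The reactant end of that path is the closed ring, with S9 joined to C1 and C6.

A: The conductor-like model raises the barrier by 1.8 kcal/mol in acetonitrile and raises it by 1.0 kcal/mol in toluene.

B: SMD raises the barrier by 1.9 kcal/mol in acetonitrile and raises it by 1.0 kcal/mol in toluene.

A: Which of the two continuum models is used, the conductor-like one or SMD, moves the barrier by no more than 0.5 kcal/mol for either solvent.

B: By charge is meant the IAO charge.

A: The labelled atoms are the ring atoms of the reactant as drawn, C1, C3, C5, C6 and S9: C1-S9 and C6-S9 break, C1-C3 and C5-C6 rise to double bonds, and C3-C5 drops to a single bond.

B: At the transition state the labelled atoms bear 0.63 e less charge, signs aside, than at the reactant end of the path.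

A: Take 100 steps computed alike whose labelled atoms bear over 0.10 e less charge, signs aside, at the transition state: acetonitrile in the conductor-like model lowers the barrier in 31 of them, leaves it about the same in 35 and raises it in 34; this step is among the 34 with the higher barrier; in SMD acetonitrile raises this step's barrier. On the same geometries the more reliable ωB97M-V/def2-TZVP gives this step a gas-phase barrier of 37.3 kcal/mol.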